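A: Start with what the forecaster could see. It had the drawn reactant `C=[C:8](N)[CH:4](N)[NH:2][CH:3](N)O`, the two products `N/C=[NH+]/[C-](N)O` and `C=CN`, the list of bonds that change, and the method and the medium. It had no number from the calculation.

B: And the drawn change itself?

A: H3 sits on C3, the carbon that bears an amino and a hydroxyl group. C3 is joined to N2, N2 to C4, and C4 to C8. In the step C3-H3 breaks, C4-C8 breaks and C8-H3 forms. The piece that departs is `C=CN`. What stays behind is drawn with a negative formal charge on C3 and a positive one on N2.

B: What did the forecaster make of that?

A: The forecaster pictured the hydrogen moving while the carbon-carbon bond opens in the same event. It reasoned that H3, C3, N2, C4 and C8 would close a tight loop for the transfer, so the passage should be costly. The forecaster thought the amino and hydroxyl groups would ease the charges of the product but would leave a demanding climb. It expected a neutral molecule turning into a charge-separated species plus an alkene to be strongly endothermic.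

B: And from that, the look of the saddle point?

A: The forecaster concluded that the transition state should lie late. It expected C4-C8 to be largely open there, and it expected C8-H3 to be close to a finished bond with some stretch left.

B: Then the geometry. Where does the carbon-carbon bond begin, and where does it stand at the top?

A: The optimised reactant has a C4-C8 distance of 1.53 Å at the reactant end of the path. At the saddle point the calculation finds a C4-C8 distance of 2.19 Å at the transition state. The forecast of 2.20 Å for C4-C8 came out 0.01 Å too long, which counts as a hit.

B: What about the hydrogen on its way to C8?

A: It starts from a C3-H3 distance of 1.12 Å at the reactant end of the path. The saddle point then shows a C3-H3 distance of 1.62 Å at the transition state and a C8-H3 distance of 1.22 Å. On the new bond to hydrogen, the forecast of 1.35 Å for C8-H3 came out 0.13 Å too long, which counts as a hit.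

B: For reference, what does that bond become at the end?

A: The product side has a C8-H3 distance of 1.10 Å at the product end of the path.

B: Lengths are one measure. How far have the bonds come in bond order?

A: A definition is due here: by bond order is meant the Wiberg bond order in the IAO basis, by charge the IAO charge, at B3LYP-D3(BJ)/def2-SVP. On that measure the saddle point carries a C8-H3 bond order of 0.67 at the transition state, a C3-H3 bond order of 0.26 and a C4-C8 bond order of 0.33. On average the three forming and breaking bonds stand at 70% of their change in bond order.

B: Does the path show any separate phases?

A: In the calculation the path has a single stage, and along the path C3-H3 and C8-H3 change together.

B: Which brings up the position of the saddle point along the path.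

A: There, the blind forecast that the transition state would be late holds: the transition state is late.

B: Now the energies. How are they counted?

A: By this convention: barriers are counted from the minimum at the reactant end of the path; unless something else is named they are given in electronic energy, in the gas phase, at M06-2X/def2-TZVP//B3LYP-D3(BJ)/def2-SVP. The two ends of the path are separated by a 56.4 kcal/mol reaction energy in electronic energy between the minima at the two ends of the path at M06-2X/def2-TZVP//B3LYP-D3(BJ)/def2-SVP in the gas phase.

B: How high is the climb, then?

A: The step has a 73.0 kcal/mol barrier in electronic energy above the minimum at the reactant end of the path at M06-2X/def2-TZVP//B3LYP-D3(BJ)/def2-SVP in the gas phase. As to that height, the blind forecast of 45.0 kcal/mol for the barrier in electronic energy above the minimum at the reactant end of the path at M06-2X/def2-TZVP//B3LYP-D3(BJ)/def2-SVP in the gas phase came out 28.0 kcal/mol too low.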